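`c1c2c(ccc1)CC[C@H](N2S(=O)(=O)c1ccc(cc1)Cl)COC([N:2]1[CH2:3][CH2:1][CH:7]([CH2:5][CH2:4]1)[NH2:6])=O`

A: On both sides of this step the carbamate stays on N2, the amino group N6 stays on C7, and the fused bicyclic part keeps its stereocentre and its sulfonyl group: `c1c2c(ccc1)CC[C@H](N2S(=O)(=O)c1ccc(cc1)Cl)COC([N:2]1[CH2:3][CH2:1][CH:7]([CH2:5][CH2:4]1)[NH2:6])=O`

B: No bond forms or breaks: this is a piperidine ring moving out of its chair.

A: The ring runs C1-C3-N2-C4-C5-C7 and closes through the bond from C7 to C1. N2 and C7 lie at opposite ends of it, with C3 and C4 beside N2, and C1 and C5 beside C7. N2 carries the carbonyl of the carbamate, whose ester oxygen leads through a methylene to the bicyclic part and its chlorophenyl sulfonyl group. C7 carries the amino group.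

B: Both energies and geometries were computed with a neural network potential named OrbMol v2.

A: The drawing leaves some things open. Which chair does the ring start from, and where does it go? What happens at N2, the ring atom that holds the carbamate? How deep does the ring fold along the way? And what does the motion cost?

B: The chair is the one in which N6 on C7 is equatorial. The two minima are a chair and a twist-boat.

A: And N2?

B: The sum of the three bond angles at N2 moves from about 360° through 360° at the saddle point to about 360°.

A: And the fold?

B: The ring's puckering amplitude is 0.55 Å in the chair, 0.60 Å in the transition structure and 0.74 Å in the twist-boat.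

A: What stands behind those geometries?

B: The potential was built to copy ωB97M-V with def2-TZVPD.

A: Now the cost. On what scale do we read it?

B: The zero is the first minimum, with gas-phase electronic energy.

A: From the start, the path takes a climb of 7.2 kcal/mol to the saddle point.

B: A single initial conformer stands behind the barrier.

A: And where does the path come to rest?

B: The step ends 4.9 kcal/mol above its start. From there the ring faces a barrier of 2.3 kcal/mol for the way back.

A: And beyond that point?

B: The step ends before the opposite chair, which was not computed.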